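How high is the barrier for this loss of dinitrogen, and from where and at which level is that height counted?

The reactant `COC(=O)O[C:1]1=[C:9](C(F)(F)F)[CH2:3][N:8]=[N:5][CH2:6]1` is a six-membered ring with a nitrogen-nitrogen double bond. C1 carries the oxygen of the carbonate group, and C9, its double-bonded neighbour, carries the trifluoromethyl group. C3 and C6 are methylene carbons next to C9 and C1, and they are bound to N8 and N5. The step as drawn is `COC(=O)O[C:1]1=[C:9](C(F)(F)F)[CH2:3][N:8]=[N:5][CH2:6]1>>COC(=O)O[C:1]([C:9](C(F)(F)F)=[CH2:3])=[CH2:6].[N:8]#[N:5]`.

The step drawn here, read from left to right, is a retro-Diels-Alder loss of dinitrogen from a 3,6-dihydropyridazine to a diene.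

C3-N8 and C6-N5 break. C3-C9 and C1-C6 each rise to a double bond, N5-N8 rises to a triple bond, and C9-C1 drops to a single bond.

The forecaster reasoned that dinitrogen would be a very stable product and that the azo group would be a poor home for its atoms. The forecaster expected a downhill trade of two carbon-nitrogen single bonds for a further nitrogen-nitrogen bond and a conjugated diene. The forecaster reasoned that the departing dinitrogen would be so stable already at the transition state that the loss should be easy. The forecaster assumed that the trifluoromethyl group and the carbonate oxygen would have only a slight effect, with neither on a breaking bond.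

Now the energies. What follows is electronic energy at ωB97M-V/def2-TZVP on geometries from B3LYP-D3(BJ)/def2-SVP in the gas phase wherever nothing else is named, with each barrier counted from the reactant at its lowest located minimum. The calculation gives a barrier of 12.8 kcal/mol in electronic energy above the reactant at its lowest located minimum at ωB97M-V/def2-TZVP//B3LYP-D3(BJ)/def2-SVP in the gas phase. The blind forecast of 30.0 kcal/mol for the barrier in electronic energy above the reactant at its lowest located minimum at ωB97M-V/def2-TZVP//B3LYP-D3(BJ)/def2-SVP in the gas phase came out 17.2 kcal/mol too high.

The count can also start elsewhere, and then the same saddle point has a barrier of 12.8 kcal/mol in electronic energy above the minimum at the reactant end of the path at ωB97M-V/def2-TZVP//B3LYP-D3(BJ)/def2-SVP in the gas phase.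

Turning to the level of theory, the barrier in electronic energy above the reactant at its lowest located minimum in the gas phase, always with the saddle point and the minima on both sides as optimised at B3LYP-D3(BJ)/def2-SVP, comes to 10.3 kcal/mol at B3LYP-D3(BJ)/def2-SVP, 9.4 kcal/mol at B3LYP-D3(BJ)/6-31G(d), 11.8 kcal/mol at M06-2X/def2-TZVP, 13.7 kcal/mol at ωB97X-D/6-311+G(d,p) and 12.8 kcal/mol at ωB97M-V/def2-TZVP. Next comes the shift of each level against the level of the geometry. Set against B3LYP-D3(BJ)/def2-SVP, B3LYP-D3(BJ)/6-31G(d)//B3LYP-D3(BJ)/def2-SVP moves the barrier, counted from the reactant at its lowest located minimum, by 0.8 kcal/mol, which counts as about the same, both in electronic energy in the gas phase. Beside it, set against B3LYP-D3(BJ)/def2-SVP, M06-2X/def2-TZVP//B3LYP-D3(BJ)/def2-SVP raises the barrier, counted from the reactant at its lowest located minimum, by 1.6 kcal/mol, both in electronic energy in the gas phase, and set against B3LYP-D3(BJ)/def2-SVP, ωB97X-D/6-311+G(d,p)//B3LYP-D3(BJ)/def2-SVP raises the barrier, counted from the reactant at its lowest located minimum, by 3.4 kcal/mol, both in electronic energy in the gas phase.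

As for the medium, going from the gas phase to a conductor-like polarizable continuum model of toluene at B3LYP-D3(BJ)/def2-SVP, in electronic energy, moves the barrier, counted from the reactant at its lowest located minimum, by 0.6 kcal/mol, which counts as about the same, while going from the gas phase to the SMD (solvation model based on density) continuum model of toluene at B3LYP-D3(BJ)/def2-SVP, in electronic energy, raises the barrier, counted from the reactant at its lowest located minimum, by 1.2 kcal/mol. Last, going from the gas phase to the SMD (solvation model based on density) continuum model of acetonitrile at B3LYP-D3(BJ)/def2-SVP, in electronic energy, raises the barrier, counted from the reactant at its lowest located minimum, by 1.9 kcal/mol.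

The step ends with a reaction energy of -35.6 kcal/mol in electronic energy between the minima at the two ends of the path at ωB97M-V/def2-TZVP//B3LYP-D3(BJ)/def2-SVP in the gas phase. Beside it stands a reaction energy of -31.4 kcal/mol in electronic energy between the minima at the two ends of the path at B3LYP-D3(BJ)/def2-SVP in the gas phase. The calculation also has a reaction energy of -35.5 kcal/mol in electronic energy between the separate, relaxed molecules of the two sides at ωB97M-V/def2-TZVP//B3LYP-D3(BJ)/def2-SVP in the gas phase. The blind forecast of -46.0 kcal/mol for the reaction energy in electronic energy between the separate, relaxed molecules of the two sides at ωB97M-V/def2-TZVP//B3LYP-D3(BJ)/def2-SVP in the gas phase came out 10.5 kcal/mol too low.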